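`CC[O:4][C:9]1(CCC(C)C)[N:2]=[N:7]1`

Two groups sit on the reacting carbon C9 in `CC[O:4][C:9]1(CCC(C)C)[N:2]=[N:7]1>>CC[O:4][C:9]CCC(C)C.[N:2]#[N:7]`: an ethoxy group, attached through O4, and an isopentyl chain, attached through a methylene carbon. As drawn, from left to right, this step is a loss of dinitrogen from a diazirine to a carbene. In the reactant `CC[O:4][C:9]1(CCC(C)C)[N:2]=[N:7]1`, C9 is the saturated member of a three-membered ring whose other two members, N2 and N7, are joined by a double bond. C9 has four single bonds, one each to N2, N7, O4 and the chain. Each nitrogen has its ring bonds and carries no substituent. O4 links C9 to an ethyl group, and the chain carbon attached to C9 is a methylene group. Two bonds break in this step, C9-N2 and C9-N7, and no new bond joins separate atoms as drawn. N2 and N7 leave as dinitrogen `[N:2]#[N:7]`, in which N2-N7 is drawn as a triple bond. In the carbene `CC[O:4][C:9]CCC(C)C`, C9 now bears two substituents, O4 and the methylene carbon of the chain. The geometries come from B3LYP-D3(BJ)/def2-SVP; the barriers, electronic energies in the gas phase, count from the reactant at its lowest located minimum. From M06-2X/def2-TZVP to ωB97M-V/def2-TZVP this step's barrier goes from 30.8 kcal/mol to 28.6 kcal/mol: by -2.2 kcal/mol. In its class 106 steps are computed alike, median move -2.1 kcal/mol; the middle eight tenths reach from -2.4 kcal/mol to -1.8 kcal/mol: this step lies inside that span. Take what M06-2X/def2-TZVP gives for the barrier of a next step computed alike, add the class's median, and the result estimates the ωB97M-V/def2-TZVP barrier within an allowance of 0.3 kcal/mol: of the steps counted, eight of ten or more bear that out. With no median added, this step's two barriers, 30.8 kcal/mol and 28.6 kcal/mol, are 2.2 kcal/mol apart; counting the median in, the sum is 28.7 kcal/mol, the distance 0.1 kcal/mol: within the allowance. The 106 steps counted include this step.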